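`C/[C:1]([CH3:9])=[CH:6]/[CH:8]=[N:4]/C(F)F`

Note to self, straight from the drawing: N4 carries a difluoromethyl group, and C1 carries two methyl groups, one of them C9 with H9 on it. The step: `C/[C:1]([CH3:9])=[CH:6]/[CH:8]=[N:4]/C(F)F>>C[C:1](=[CH2:9])/[CH:6]=[CH:8]\[NH:4]C(F)F`. The step drawn here, read from left to right, is a [1,5] sigmatropic shift of hydrogen from a methyl group, cis to the imine carbon and facing the lone pair of nitrogen, to the nitrogen of a 1-azadiene, giving a dienamine. The left side is an open-chain azadiene, with C1-C6 and C8-N4 as its double bonds. The right side is the dienamine, an open-chain isomer of it. H9 is the atom that changes partners: H9-C9 breaks and H9-N4 forms. C9-C1 rises to a double bond, and C6-C8 rises to a double bond. C1-C6 drops to a single bond, and C8-N4 drops to a single bond. The methyl carbon C9 of the left side is a methylene end on the right side. N4, an imine nitrogen on the left, is an amine nitrogen on the right, bearing the former H9 and the difluoromethyl group. C6-C8 is drawn as a cis double bond on the right side, with C1 and N4 on one side of it. Throughout this class one molecule becomes another; the level is B3LYP-D3(BJ)/def2-SVP in the gas phase, for geometries and harmonic frequencies too; both reaction energies are differences between the reactant and the product, each at its lowest located minimum, product side less reactant side. The electronic reaction energy of this step, 3.7 kcal/mol, becomes 4.2 kcal/mol with zero-point energy: the correction amounts to +0.5 kcal/mol. Every vibration keeps some energy even at absolute zero, its zero-point energy; the number of molecules stays the same, so no free motion is traded for vibration: the correction comes from vibrations that have grown stiffer or softer. Taking every class together, over 14,077 computed steps in which one molecule becomes another, none larger than 26 non-hydrogen atoms, the correction has a median of 0.0 kcal/mol, and four in five lie between -0.9 kcal/mol and +1.8 kcal/mol; without a class to go by, the estimate is the electronic reaction energy itself, give or take 1.8 kcal/mol. Set apart as this class, 71 counted steps show a median correction of +0.9 kcal/mol, with +0.8 kcal/mol to +1.2 kcal/mol for four in five; the step told here stands under that range. The reaction energy with zero-point energy of a further step of this class is estimated by its electronic reaction energy plus 0.9 kcal/mol, the margin being 0.3 kcal/mol, as far as that range reaches from the median; neither margin says how accurate a reaction energy is at this level: each measures the spread of the correction. Worked on this step, the rule by the count of molecules keeps 3.7 kcal/mol; computed: 4.2 kcal/mol; 0.5 kcal/mol apart, inside the count's margin of 1.8 kcal/mol. The class's rule, worked likewise: 3.7 kcal/mol plus 0.9 kcal/mol gives 4.6 kcal/mol, 0.4 kcal/mol from the computed 4.2 kcal/mol, outside the class's margin of 0.3 kcal/mol; here the class's rule comes nearer.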